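What sits on the atoms that have to react? In the diene `[CH2:1]=[CH:2][CH:9]=[CH2:4]` the four labelled carbons C1, C2, C9 and C4 carry hydrogens and nothing else. In the ketone `C=CC(=O)[CH:7]=[CH2:5]` two carbons are labelled. C5 is a plain methylene end, and C7 carries the carbonyl carbon. That carbonyl carbon bears a second vinyl arm, which has no label and stands unchanged in the product.

Which bonds have to change? The whole reaction is `[CH2:1]=[CH:2][CH:9]=[CH2:4].C=CC(=O)[CH:7]=[CH2:5]>>C=CC(=O)[C@H:7]1[CH2:4][CH:9]=[CH:2][CH2:1][CH2:5]1`. Read from the drawing, C1-C5 and C4-C7 are the two new bonds. C2-C9 rises to a double bond, while C1-C2, C9-C4 and C5-C7 each drop to a single bond. The drawn product has a six-membered ring with one double bond, and the ketone group hangs on C7.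

So where is the fork? It lies in no bond, for both paths make and change the same ones and end in the same drawn product. The paths go by two names: one is the exo path, the other the endo path. In the transition state of each, the ketone's carbonyl group is s-cis to the reacting C5-C7 double bond, and in each the reacting atoms form a ring of six atoms.

Does a name of that kind carry any weight in the energy? The forecaster expected that the endo path would have the lower barrier. It reasoned that the carbonyl group in the endo arrangement would lie over C2 and C9. The forecaster argued that the orbitals of that group and of the diene could mix there. The forecaster thought that the exo arrangement would gain no such contact. It judged that the small end hydrogens of the diene would bring no trouble to the endo arrangement. The second vinyl arm was thought to be too remote to matter.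

One convention has to come first: the level is ωB97M-V/def2-TZVP//B3LYP-D3(BJ)/def2-SVP in the gas phase and the energies are given in electronic energy, unless something else is named; a barrier is counted from the separated molecules. On the two barriers, the blind forecast that the endo path would have the lower barrier does not hold: the barrier in electronic energy above the separated molecules at ωB97M-V/def2-TZVP//B3LYP-D3(BJ)/def2-SVP in the gas phase on the exo path, 15.5 kcal/mol, and that on the endo path, 14.7 kcal/mol, are about the same.

Two barriers are two numbers, and the structures behind them have yet to be looked at. Any talk of how far a bond has come needs a definition: by bond order is meant the Wiberg bond order in the IAO basis, at B3LYP-D3(BJ)/def2-SVP.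

Are the two new bonds equally long at the exo transition state? C1-C5 at the exo transition state, 2.06 Å, is shorter than C4-C7, 2.54 Å, and at the exo transition state, C4-C7 is less advanced than C1-C5.

Does the endo structure look any different? C4-C7 at the endo transition state, 2.56 Å, is longer than C1-C5, 2.06 Å, and C1-C5 is further along than C4-C7 at the endo transition state.

Lengths are one measure, and shares of the change in bond order are another. Set side by side, the two paths are about the same in the C1-C5 distance, the C4-C7 distance, the share of its change in bond order that C1-C5 has made and the share of its change in bond order that C4-C7 has made, all at the transition state.

How far along the way from the separated molecules to the product do these two structures stand? The transition state is early in both paths.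

What, then, can be said of the gap between the two barriers? The barrier in electronic energy above the separated molecules at ωB97M-V/def2-TZVP//B3LYP-D3(BJ)/def2-SVP in the gas phase of the endo path and that of the exo path lie 0.8 kcal/mol apart, which counts as about the same. On that gap, the endo path and the exo path lie too close to name a winner.

What of the far end of each path? The drawing shows one product for both, yet a careful reader will want the energy as well. The reaction energy in electronic energy between the separate, relaxed molecules of the two sides at ωB97M-V/def2-TZVP//B3LYP-D3(BJ)/def2-SVP in the gas phase on the exo path, -46.8 kcal/mol, and that on the endo path, -46.8 kcal/mol, are about the same.

One question is left: what do the two barriers come to at the level of the geometries themselves? The barrier in electronic energy above the separated molecules at B3LYP-D3(BJ)/def2-SVP in the gas phase on the exo path, 8.9 kcal/mol, and that on the endo path, 8.0 kcal/mol, are about the same.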